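How high is the barrier of the step `C[Si](C)(C)C[C:7]1=[CH:9][CH2:4]O[CH2:3]1>>C[Si](C)(C)C[c:7]1[cH:9][cH:4]o[cH:3]1.[H][H]`, and how far does that number shift from one setting of the calculation to another?

Let us begin with what sits on the reacting atoms. The reactant has a five-membered ring made of C3, C7, C9, C4 and one oxygen, and its only double bond joins C7 and C9. C3 and C4 are both bonded to the ring oxygen, and each carries two hydrogens: H3 is one of the pair on C3, and H4 is one of the pair on C4. C7 carries the only substituent, a methylene group that joins the ring to a silicon bearing three methyl groups. The silicon is bonded to no ring atom. C9 carries one hydrogen and is bonded to C4.

Now read the other side of the arrow. The ring has become a furan, still with the same substituent on C7, and beside it stands a molecule of dihydrogen. C3 and C4 have each given up one hydrogen, and those two hydrogens are now bonded to each other. So H4-H3 forms, while H4-C4 and C3-H3 break. The ring skeleton stays whole, and the oxygen keeps its bonds to C3 and C4. What changes in the ring is the placing of the double bonds: C4-C9 rises to a double bond, C7-C3 rises to a double bond, and C9-C7 drops to a single bond. All of this belongs to one step, with one saddle point between the ring as drawn and the two products.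

The drawings carry no energy, so the height of that saddle point has to come from the calculation.

Energies are electronic, at B3LYP-D3(BJ)/def2-SVP; the barrier is counted from the minimum at the reactant end of the path; each number in a solvent rests on single points at the gas-phase geometries and is set against the gas phase; 0.5 kcal/mol or less counts as about the same. The calculation gives a barrier of 50.3 kcal/mol in the gas phase. The conductor-like model raises the barrier by 0.1 kcal/mol in acetonitrile and raises it by 0.1 kcal/mol in toluene: both count as about the same as in the gas phase. SMD raises the barrier by 0.1 kcal/mol in acetonitrile and raises it by 0.3 kcal/mol in toluene: both count as about the same as in the gas phase. For each solvent the two continuum models, the conductor-like one and SMD, give barriers within 0.5 kcal/mol of each other. The charges are IAO charges. The named atoms are the ring carbons C3, C4, C7 and C9 and the hydrogens H3 and H4, and at them H4-H3 forms, H4-C4 and C3-H3 break, C4-C9 and C7-C3 rise to double bonds, and C9-C7 drops to a single bond. At the transition state the named atoms bear 0.27 e less charge, signs aside, than at the reactant end of the path. Take 100 steps computed alike whose named atoms bear over 0.10 e less charge, signs aside, at the transition state: acetonitrile in the conductor-like model lowers the barrier in 31 of them, leaves it about the same in 37 and raises it in 32; this step is among the 37 with about the same barrier; in SMD acetonitrile leaves this step's barrier about the same.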